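Groups on the reacting atoms, read off the drawing: `COC(=O)c1cc(C)n(/C(=N\C[CH:6]=[CH2:2])c2ccccc2)n1.Fc1ccc([C:5]#[N+:9][O-:3])cc1>>COC(=O)c1cc(C)n(/C(=N\C[C@H:6]2[CH2:2][C:5](c3ccc(F)cc3)=[N:9][O:3]2)c2ccccc2)n1`. C2 is the terminal methylene carbon of the alkene and bears no substituent. C6, its neighbour, bears one hydrogen and a methylene group joined to a nitrogen. That nitrogen is double-bonded to a carbon carrying a phenyl ring and a pyrazole ring, and the pyrazole carries a methyl group and a methyl ester. C5 is the carbon of the nitrile oxide and bears the para-fluorophenyl ring. N9 sits between C5 and O3, with a formal positive charge on N9 and a formal negative charge on O3.

This is a cycloaddition of a nitrile oxide to a terminal alkene.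

C2-C5 and C6-O3 are the two bonds that form. C2-C6 becomes single. C5-N9 is drawn triple in the reactant and double in the product. The product has a five-membered ring holding one nitrogen and one oxygen.

The forecaster saw the structures, the bonds that change, the method and the questions, and no number. The forecaster reasoned that the alkene was unactivated and would behave like a simple terminal alkene. It judged the pyrazole, ester and phenyl groups to be spectators that would offer attractive contacts to the other partner. It argued that part of this attraction would be lost at the organised transition state, and that the loss would raise the barrier. The forecaster expected both forming bonds to stay long because ring formation should release much energy. It expected C2-C5 to be the shorter bond because oxygen bonding should develop later at the more substituted carbon.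

How high is the step?

OrbMol v2 (a neural network potential) provided both geometries and energies. The potential approximates ωB97M-V/def2-TZVPD. Energies and geometries both include a correction from a small network taught on related steps at the potential's target DFT level.

Now the transition state. Its geometry has C2-C5 at 2.19 Å and C6-O3 at 2.28 Å at the saddle point. The forecast of 2.22 Å for C2-C5 turned out 0.03 Å too long. On the carbon-oxygen side, the guess of 2.45 Å for C6-O3 proved 0.17 Å too long. For scale, the ring bonds stand at C2-C5 measuring 1.51 Å at the end of the path, with C6-O3 at 1.44 Å at the product end.

Next, the bonding. GFN2-xTB yielded charges and Wiberg bond orders. The two new contacts carry a C2-C5 bond order of 0.25 in the transition state and a C6-O3 bond order of 0.18. The bonds inside the partners carry a C2-C6 bond order of 1.71, a C5-N9 bond order of 2.07 and an N9-O3 bond order of 1.38.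

Which way does charge go between the partners? The substrate has given up electron density at the saddle point, and the fluorophenyl nitrile oxide has taken up electron density at the saddle point.

Gas-phase electronic energy is meant, counted from the partners' complex.

The calculation puts this step at a 19.6 kcal/mol barrier. The blind guess of 15.0 kcal/mol for the barrier ended up 4.6 kcal/mol too low. The step closes with an energy of reaction of -46.3 kcal/mol between the two end minima. The start is one located arrangement of the partners, in one conformer, which need not be the lowest.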